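What could the forecaster see? Only the drawn structures, the bonds that change, the level and the medium. It saw no number. I begin where it began.

The reactants are `N=[C:2]=[CH2:3]` and `CO[C:4](=O)[CH2:1]N`. The product is `[H]/N=[C:2](/[CH2:3][C:4](=O)OC)[CH2:1]N`. I read the labels. C1 is the methylene carbon that bears the amino group. C4 is the ester carbon. C2 is the middle carbon of the cumulated pair, and C3 is its methylene end. In the reactant C1 and C4 are bonded. In the product they are apart, with C2 and C3 standing between them. So C1-C4 breaks. C3-C4 forms. C1-C2 forms. The four reacting carbons make a ring of four atoms at the saddle point.

Now the forecaster's reasoning. The forecaster pictured one four-centred arrangement in which all three changes would happen at once. It reasoned that the orbitals of the breaking bond could not overlap well with both ends of the cumulene. The forecaster judged that the ester and amino groups would give only limited help. For these reasons it expected a very high barrier. The forecaster thought that a release of energy should pull the transition state toward the reactant side. It reasoned that against this the breaking bond would have to stretch a good deal for C1 to reach C2. The forecaster concluded that the transition state would be central. It expected both C1-C4 and C3-C4 to be long at the saddle point.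

I turn to the calculation, geometry to begin with. The saddle point shows C3-C4 at 1.57 Å and C1-C2 at 2.48 Å and C1-C4 at 1.98 Å at the transition state. Lengths are one measure, and bond orders are the other. I need their meaning fixed: the charges are IAO charges and the bond orders are of Wiberg's kind, in the IAO basis, at B3LYP-D3(BJ)/def2-SVP on the data set's geometries. The calculation gives a C3-C4 bond order of 0.83 at the transition state, a C1-C4 bond order of 0.53 and a C1-C2 bond order of 0.13. On how far each has come: C3-C4 stands at 87% of its change in bond order, and C1-C4 stands at 43% of its change in bond order. For the remaining new bond, C1-C2 stands at 13% of its change in bond order. For the three as a group, on average the three forming and breaking bonds stand at 48% of their change in bond order.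

Now how high? I fix the convention: barriers are counted from the separate reactants, each as the data set optimised it on its own; unless something else is named they are given in electronic energy, in the gas phase, at B3LYP-D3/TZVP. The energies are the RGD1 data set's own, at B3LYP-D3/TZVP; the set assigned the saddle point to this reaction with a trained classifier and reports no path followed from it at a DFT level; bond orders and charges are ours, at B3LYP-D3(BJ)/def2-SVP on the data set's geometries. The calculation gives a 69.5 kcal/mol barrier in electronic energy at B3LYP-D3/TZVP in the gas phase (above the separate reactants, each as the data set optimised it on its own). For the two sides it gives a -27.3 kcal/mol reaction energy in electronic energy at B3LYP-D3/TZVP in the gas phase (between the molecules of the two sides, each as the data set optimised it on its own). The way back has a 96.9 kcal/mol reverse barrier in electronic energy at B3LYP-D3/TZVP in the gas phase (above the product as the data set optimised it on its own).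

Now the verdicts, one at a time. On the new bond to the ester carbon: the blind forecast of 2.05 Å for C3-C4 at the transition state was 0.48 Å too long. On the breaking bond: the forecast of 2.15 Å for C1-C4 was 0.17 Å too long. On the position of the saddle point: the blind forecast that the transition state would be central holds: the saddle point is central. On the barrier: the blind forecast of 62.0 kcal/mol for the barrier in electronic energy at B3LYP-D3/TZVP in the gas phase (above the separate reactants, each as the data set optimised it on its own) was 7.5 kcal/mol too low.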